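The drawn structures come first. In `CC(C)/[CH:2]=[S+:8]/[O-:5]` the carbon C2 carries an isopropyl group and one hydrogen and is double-bonded to S8. That sulfur bears a formal positive charge and is joined to the oxide oxygen O5, which bears a formal negative charge. In `C[C:4](C1CC1)=[CH2:7]` the two alkene carbons are unlike: C4 bears a methyl group and a cyclopropyl ring, and C7 is a bare methylene end.

Which new bonds can close? C2 and O5 are the two atoms that reach the alkene, so there are two ways of pairing them with C4 and C7. In the substituted carbon at carbon paths, C2-C4 and O5-C7 form: `CC(C)/[CH:2]=[S+:8]/[O-:5].C[C:4](C1CC1)=[CH2:7]>>CC(C)[C@@H:2]1[S:8][O:5][CH2:7][C@@:4]1(C)C1CC1`. In the substituted carbon at oxygen paths, C2-C7 and O5-C4 form: `CC(C)/[CH:2]=[S+:8]/[O-:5].C[C:4](C1CC1)=[CH2:7]>>CC(C)[C@H:2]1[S:8][O:5][C@:4](C)(C2CC2)[CH2:7]1`. Each pairing comes as an endo and an exo path, and in all four the reacting atoms form a ring of five atoms.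

Which of these should come easiest from the structures alone? The forecaster reasoned that C2 would be the electrophilic end of the dipole and O5 the nucleophilic end. It reasoned that the methyl and cyclopropyl groups would push electron density toward C7. The forecaster thought that any positive charge at C4 would be stabilised by the cyclopropyl ring. The forecaster argued that the electronics would pair C7 with C2 and O5 with C4. It reasoned that this pairing would also avoid a bond between the isopropyl-bearing carbon and a carbon becoming quaternary. The forecaster expected that both substituted carbon at oxygen paths would lie well below both substituted carbon at carbon paths. The forecaster expected that repulsion between the isopropyl group on C2 and the substituents on C4 would make the exo path slightly easier within each pairing.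

Energies are given in electronic energy at ωB97M-V/def2-TZVP//B3LYP-D3(BJ)/def2-SVP in the gas phase, unless something else is named, and a barrier is counted from the separated molecules. The blind forecast that the barriers would rise in the order the exo substituted carbon at oxygen path, the endo substituted carbon at oxygen path, the exo substituted carbon at carbon path and the endo substituted carbon at carbon path holds as far as the calculation tells them apart: in rising order of the barrier in electronic energy above the separated molecules at ωB97M-V/def2-TZVP//B3LYP-D3(BJ)/def2-SVP in the gas phase: the exo substituted carbon at oxygen path, 16.3 kcal/mol, and the endo substituted carbon at oxygen path, 16.5 kcal/mol, about the same; the exo substituted carbon at carbon path, 23.3 kcal/mol, and the endo substituted carbon at carbon path, 23.5 kcal/mol, about the same.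

How do the paths stand against one another? For the two substituted carbon at oxygen paths, the barrier in electronic energy above the separated molecules at ωB97M-V/def2-TZVP//B3LYP-D3(BJ)/def2-SVP in the gas phase of the exo substituted carbon at oxygen path and that of the endo substituted carbon at oxygen path lie 0.2 kcal/mol apart, which counts as about the same, and the exo substituted carbon at oxygen path and the endo substituted carbon at oxygen path lie too close to name a winner. For the two exo paths, the barrier in electronic energy above the separated molecules at ωB97M-V/def2-TZVP//B3LYP-D3(BJ)/def2-SVP in the gas phase of the exo substituted carbon at carbon path lies 7.0 kcal/mol above that of the exo substituted carbon at oxygen path.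

Now the transition states themselves. The bond orders are of Wiberg's kind, in the IAO basis and the charges are IAO charges, at B3LYP-D3(BJ)/def2-SVP. The transition state is early in all four paths. The optimised structures of the substituted carbon at carbon paths have C2-C4 at 2.26 Å and O5-C7 at 2.07 Å at the transition state of the endo substituted carbon at carbon path, beside C2-C4 at 2.26 Å and O5-C7 at 2.07 Å at the transition state of the exo substituted carbon at carbon path. At the transition state of the endo substituted carbon at carbon path, O5-C7 and C2-C4 are about equally far along, and at the transition state of the exo substituted carbon at carbon path, O5-C7 and C2-C4 are about equally far along. The computed structures of the other pairing have C2-C7 at 2.17 Å and O5-C4 at 2.39 Å at the transition state of the endo substituted carbon at oxygen path, beside C2-C7 at 2.17 Å and O5-C4 at 2.35 Å at the transition state of the exo substituted carbon at oxygen path. At the transition state of the endo substituted carbon at oxygen path, O5-C4 is less advanced than C2-C7.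

What do the atomic charges look like? On the alkene carbons the calculation finds -0.31 e on C7 at the transition state of the endo substituted carbon at oxygen path and 0.10 e on C4. The other pairing has -0.01 e on C4 at the transition state of the endo substituted carbon at carbon path and -0.19 e on C7. On the oxide oxygen, in rising order of the charge on O5 at the transition state: the endo substituted carbon at oxygen path, -0.77 e, and the exo substituted carbon at oxygen path, -0.77 e, about the same; the endo substituted carbon at carbon path, -0.69 e, and the exo substituted carbon at carbon path, -0.69 e, about the same. Does the charge on O5 go along with the barrier here?

Among the four paths, in every pair that differs in both, the lower barrier in electronic energy above the separated molecules at ωB97M-V/def2-TZVP//B3LYP-D3(BJ)/def2-SVP in the gas phase goes with the more negative charge on O5 at the transition state.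

Now the products. For the four cycloadducts, in rising order of the reaction energy in electronic energy between the separate, relaxed molecules of the two sides at ωB97M-V/def2-TZVP//B3LYP-D3(BJ)/def2-SVP in the gas phase: the exo substituted carbon at oxygen path, -39.0 kcal/mol, and the endo substituted carbon at oxygen path, -38.6 kcal/mol, about the same; the endo substituted carbon at carbon path, -32.1 kcal/mol, and the exo substituted carbon at carbon path, -31.7 kcal/mol, about the same. Does the reaction energy go along with the barrier here?

Among the four paths, in every pair that differs in both, the lower barrier in electronic energy above the separated molecules at ωB97M-V/def2-TZVP//B3LYP-D3(BJ)/def2-SVP in the gas phase goes with the lower reaction energy between the separate, relaxed molecules of the two sides.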